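Which bonds have to be made and broken in `C[N+:4]([CH-:1][C:9](OC(F)(F)F)=[CH2:3])=[CH2:8]>>C[N:4]1[CH:1]=[C:9](OC(F)(F)F)[CH2:3][CH2:8]1`?

The step drawn here, read from left to right, is a 1,5-electrocyclisation of a C-vinyl azomethine ylide.

What is the molecule on the left? It is an open chain running C8, N4, C1, C9, C3, with a carbon-nitrogen double bond at one end and a carbon-carbon double bond at the other. Formal charges stand on two neighbouring atoms of that chain: plus on N4, minus on C1.

What is the molecule on the right? It is a neutral dihydropyrrole, a five-membered ring with one nitrogen and one carbon-carbon double bond in it.

Which bond is new on the product side? C8-C3 forms. It joins the two ends of the chain, both of them methylene carbons, and this closes the ring.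

Which bonds are gone? No pair of atoms bonded on the left comes apart on the right. Among the bonds already there, N4-C8 drops to a single bond, C9-C3 drops to a single bond, and C1-C9 rises to a double bond.

What do the reacting atoms carry? C9 bears a trifluoromethoxy group and N4 a methyl group. C1 bears one hydrogen, and C8 and C3 bear two each.

Throughout this class one molecule becomes another; the geometries, the harmonic frequencies and the energies all come from one level, B3LYP-D3(BJ)/def2-SVP in the gas phase; a reaction energy here is the product side's energy less the reactant side's, taken between the reactant and the product, each at its lowest located minimum; 298.15 K, every species an ideal gas at 1 atm.

The electronic reaction energy of this step, -35.1 kcal/mol, becomes -32.3 kcal/mol in free energy: the correction amounts to +2.8 kcal/mol.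

By itself the entropy term is +1.4 kcal/mol: no molecule is gained or lost, so little free motion is traded for vibration or back; beside the entropy term stands +1.4 kcal/mol of zero-point energy and thermal enthalpy.

Taking every class together, over 14,077 computed steps in which one molecule becomes another, none larger than 26 non-hydrogen atoms, the corrections centre on a median of 0.0 kcal/mol, with four in five between -1.7 kcal/mol and +2.8 kcal/mol; for any such step of a class not counted here the electronic reaction energy stands as the estimate; margin 2.8 kcal/mol.

Counting this class alone, 124 steps give a median correction of +2.7 kcal/mol, four in five between +2.1 kcal/mol and +3.2 kcal/mol; this step lies inside that range.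

With the class known, add 2.7 kcal/mol to a further step's electronic reaction energy to get the one in free energy, with a margin of 0.6 kcal/mol (how far that range reaches from its median); neither margin says how accurate a reaction energy is at this level: each measures the spread of the correction.

On this step the coarser rule adds nothing: -35.1 kcal/mol against -32.3 kcal/mol computed, 2.8 kcal/mol apart, inside the coarser rule's margin of 2.8 kcal/mol.

By the class's median, -35.1 kcal/mol plus 2.7 kcal/mol, the estimate for this step is -32.4 kcal/mol: a gap of 0.1 kcal/mol to the computed -32.3 kcal/mol, inside the class's margin of 0.6 kcal/mol; on this step the class's rule is the closer of the two.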